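Groups on and next to the reacting atoms first, straight off the drawing: `[H]/N=[C:2](/C/[CH:3]=[C:5](\C)O)[NH:4]O>>[H]/N=[C:2]1/C[CH:3]1[C:5](C)(O)[NH:4]O`. What changes in this step is this: a carbon-carbon bond forms, a carbon-nitrogen bond forms, a carbon-nitrogen bond breaks and a carbon-carbon double bond becomes a single bond; the class of this step holds steps that start from one molecule, taken from two public data sets and computed anew, that share one pattern of such changes with it. The sorting looks at the changing bonds and at which of them share an atom, at nothing beyond in the molecule; the members hold up to 10 non-hydrogen atoms.

Note to self on the reactant: it's an open chain with two nitrogens on one carbon at one end and an enol at the other. C2 carries a doubly bonded imine nitrogen with its hydrogen, the singly bonded N4, and a methylene group that links C2 to C3. N4 bears one hydrogen and a hydroxyl group. C3 bears one hydrogen and is double-bonded to C5. C5 is the enol carbon, with a methyl group and a hydroxyl group on it. Four atoms to watch, then: C2, C3, C5 and N4. C2-C3 forms, across the methylene group. N4-C2 breaks and N4-C5 forms, which hands N4 over from C2 to C5. C5-C3 drops to a single bond. At the saddle point the reacting atoms form a ring of four atoms. What's new in the product is a three-membered carbon ring made of C2, the methylene carbon and C3, with the imine double bond standing off C2; C3 bears C5 as its substituent, and C5 now bears N4 beside its methyl and hydroxyl groups.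

Gas phase, electronic energies, barriers from the minimum at the reactant end of the path; the geometries come from B3LYP-D3(BJ)/def2-SVP. -0.5 kcal/mol: by so much this step's barrier moves from M06-2X/def2-TZVP, 69.8 kcal/mol, to ωB97M-V/def2-TZVP, 69.3 kcal/mol. Eight of ten of the 182 steps of its class computed alike show a move between -2.2 kcal/mol and -0.2 kcal/mol, with a median of -1.1 kcal/mol: this step lies inside that span. The barrier at ωB97M-V/def2-TZVP of a next step computed alike is estimated by its barrier at M06-2X/def2-TZVP with the class's median added, give or take 1.1 kcal/mol: the sum lay that near in eight of ten or more of the steps counted. With nothing added this step's barriers at M06-2X/def2-TZVP and at ωB97M-V/def2-TZVP lie 0.5 kcal/mol apart; the class's median added gives a sum of 68.7 kcal/mol, 0.6 kcal/mol away: within the allowance; on this step the median added makes the miss larger, not smaller. This step belongs to the 182 steps counted.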